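`CC(C)(C)[C:4]1=[CH:8][C@:6]2(Cl)[C:7](=O)[O:3][C@H:1]1[CH:9]=[CH:10]2>>O=[C:7]=[O:3].CC(C)(C)[c:4]1[cH:1][cH:9][cH:10][c:6](Cl)[cH:8]1`

`CS[C:4]1=[CH:8][C@:6]2(Cl)[C:7](=O)[O:3][C@H:1]1[CH:9]=[CH:10]2>>O=[C:7]=[O:3].CS[c:4]1[cH:1][cH:9][cH:10][c:6](Cl)[cH:8]1`

As drawn, from left to right, either reaction is a retro-Diels-Alder loss of carbon dioxide from the bicyclic adduct of a 2-pyrone and an alkyne.

One group separates the two structures: C4 carries a tert-butyl group in the tert-butyl member and a methylthio group, bound through sulfur, in the methylthio member. The rest of each reactant is identical. Each is a bridged bicyclic lactone built on a six-membered carbon ring with two carbon-carbon double bonds. These double bonds join C4 to C8 and C9 to C10. The bridgehead C1 carries a hydrogen and O3, and the bridgehead C6 carries chlorine and C7. C7 is the carbonyl carbon of the lactone bridge, which links C6 to C1 through O3. In both reactions two bonds break, C6-C7 and C1-O3, and no new connection between atoms forms. The changed group stands on C4, which is bonded to C1: it sits next to an atom that loses a bond, on an atom that keeps all its neighbours. The bridge leaves as carbon dioxide, in which O3-C7 rises to a double bond. The other product is a benzene ring made of the six ring carbons, with chlorine on C6, the changed group on C4, and C8 between them.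

Gaps of 1.0 kcal/mol or less are left uncalled; for either member a barrier is the height above the reactant at its lowest located minimum; all barriers here come from one level, B3LYP-D3(BJ)/def2-SVP, in the gas phase; each structure is optimised at B3LYP-D3(BJ)/def2-SVP, and the harmonic frequencies are computed on it at the same level; a free energy here means 298.15 K and an ideal gas at 1 atm for every molecule.

The tert-butyl member comes to a barrier of 14.6 kcal/mol in electronic energy, the methylthio member to one of 16.1 kcal/mol: the tert-butyl member has the lower barrier, by 1.5 kcal/mol.

In free energy the barrier is 12.7 kcal/mol for the tert-butyl member and 14.2 kcal/mol for the methylthio member; the gap is 1.5 kcal/mol, and the lower barrier is the tert-butyl member's.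

From electronic energy to free energy the tert-butyl member's barrier moves by -1.9 kcal/mol and the methylthio member's by -1.9 kcal/mol; the gap, the methylthio member's barrier less the tert-butyl member's, stays at +1.5 kcal/mol: unchanged to the tenth.

Across 329 counted pairs of 247 reactions in this class, the sizes of the moves have these medians: 1.9 kcal/mol for a barrier, 0.2 kcal/mol for a gap; for eight of ten gaps the move is 0.4 kcal/mol or less; of the 129 pairs with a called gap in electronic energy the order is the same in free energy for 103, the other way round for none and too close to call for 26; this pair is among those counted.

Should a further pair of this class come up, carry the gap over from electronic energy to free energy unchanged and allow 0.4 kcal/mol, which covers eight cases of ten; a single barrier is another matter: its median move, 1.9 kcal/mol, is at least twice the gap's, 0.2 kcal/mol; none of these numbers says how accurate the harmonic treatment is.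

This pair's own move of the gap, 0.0 kcal/mol, lies within the 0.4 kcal/mol that covers eight cases of ten; and the order stands: the lower barrier is the tert-butyl member's in electronic energy and in free energy.

How often such an estimate holds was counted on some computed cases of the class; for further cases it may hold less often.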